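Question: follow the fragmentation of `COC[C@H]1CO1` into `C=O`, `C=C1CO1` and `[H][H]` along its path and say where the transition state lies, what the barrier is, and how the two breaking bonds to hydrogen relate to each other.

Answer. At the reactant end every bond is still as drawn in `C1O[C@H:7]1[CH2:1][O:3][CH3:9]`. C7 is a carbon of the three-membered epoxide ring and carries H7. Outside the ring C7 is joined to the methylene carbon C1, C1 is joined to the ether oxygen O3, and O3 is joined to the methyl carbon C9, which carries H9. Reading the chain H7, C7, C1, O3, C9, H9 gives six atoms, and a contact of H9 with H7 joins its two ends. The reacting atoms form a ring of six atoms at the transition state.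

The labelled reaction is `C1O[C@H:7]1[CH2:1][O:3][CH3:9]>>[O:3]=[CH2:9].C1O[C:7]1=[CH2:1].[H][H]`. Three bonds break: C7-H7 breaks, O3-C1 breaks and C9-H9 breaks. One bond forms: H9-H7 forms and leaves as the hydrogen molecule. C1-C7 rises to a double bond, which gives the methylene group on the epoxide ring. C9-O3 rises to a double bond, which gives formaldehyde. The epoxide ring itself is drawn unchanged on both sides.

Three things are open. Where on the path does the transition state lie? How high is the barrier? Do the two carbon-hydrogen bonds change together or one after the other?

Two conventions come before any number. For the bonding, bond orders are Wiberg bond orders in the IAO basis. For the energies, the level is B3LYP-D3(BJ)/def2-SVP in the gas phase and the energies are given in electronic energy, unless something else is named; a barrier is counted from the minimum at the reactant end of the path.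

The place to look in the middle of the path is the pair of hydrogen atoms and the ether bond between them in the ring. There, at 52% of the stretch of the path in which the bonds change the electronic energy at B3LYP-D3(BJ)/def2-SVP in the gas phase is 79.8 kcal/mol above the minimum at the reactant end of the path, with H9-H7 at 1.10 Å (bond order 0.24), C7-H7 at 1.28 Å (0.59), O3-C1 at 2.15 Å (0.48), C9-H9 at 1.32 Å (0.62).

Where is the saddle point relative to this? In the calculation, the transition state lies at 60% of the stretch of the path in which the bonds change. By the same measure, judged by how far the bond changes have come, the transition state is central. The climb to it comes out as a barrier of 84.0 kcal/mol in electronic energy above the minimum at the reactant end of the path at B3LYP-D3(BJ)/def2-SVP in the gas phase. On the same geometries the second level gives a barrier of 92.1 kcal/mol in electronic energy above the minimum at the reactant end of the path at ωB97M-V/def2-TZVP//B3LYP-D3(BJ)/def2-SVP in the gas phase.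

Now the two bonds to hydrogen. H7 leaves the ring carbon and H9 leaves the methyl carbon. As for their sequence, along the path C7-H7 and C9-H9 change together. At the saddle point itself the same pair can be compared: at the transition state, C9-H9 and C7-H7 are about equally far along.

What remains is the product end, where the three fragments are to be looked for in the four distances. The computed path shows that at 99% of the stretch of the path in which the bonds change the electronic energy at B3LYP-D3(BJ)/def2-SVP in the gas phase is 66.5 kcal/mol above the minimum at the reactant end of the path, with H9-H7 at 0.77 Å (bond order 0.91), C7-H7 at 1.96 Å (0.05), O3-C1 at 2.33 Å (0.05), C9-H9 at 2.17 Å (0.03).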